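`Cc1ccc([N+:9]([CH-:8][CH:4]=[CH2:1])=[CH2:5])cc1`

C5-C1 is the one bond that has to be made in `Cc1ccc([N+:9]([CH-:8][CH:4]=[CH2:1])=[CH2:5])cc1>>Cc1ccc([N:9]2[CH:8]=[CH:4][CH2:1][CH2:5]2)cc1`, and it joins the methylene carbon on N9 to the terminal carbon of the vinyl group. No bond has to be broken outright, but the drawing rewrites others, and each deserves a check. N9-C5 drops to a single bond. C4-C1 drops to a single bond. C8-C4 rises to a double bond. C4 carries a double bond to C1 on the left and a double bond to C8 on the right. The two methylene ends, C5 and C1, each have a double bond on the left and none on the right. On the left N9 bears the formal plus charge and C8 the formal minus charge; on the right neither atom bears a charge. The chain runs from N9 through C8 and C4 to C1, and C5 stands on N9 as well. The drawn product holds a ring of five atoms, one of them nitrogen. The para-methylphenyl group stands on N9 on both sides, drawn alike. As drawn, from left to right, this step is a 1,5-electrocyclisation of a C-vinyl azomethine ylide.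

That much can be read off the page and checked by counting. A drawing carries no energies and no bond orders, and those are taken from the calculation alone. For all that comes next, barriers are counted from the minimum at the reactant end of the path; unless something else is named they are given in electronic energy, in the gas phase, at B3LYP-D3(BJ)/def2-SVP. Throughout, charges are IAO charges and bond orders are Wiberg bond orders in the IAO basis.

Where does the transition state lie? The transition state lies at 34% of the stretch of the path in which the bonds change. What do C5 and C1 show there? At 34% of the stretch of the path in which the bonds change the electronic energy at B3LYP-D3(BJ)/def2-SVP in the gas phase is 9.1 kcal/mol above the minimum at the reactant end of the path, with C5-C1 at 2.48 Å (bond order 0.44). How high is the barrier, and what does a second level of theory make of it? The climb comes out as a 9.1 kcal/mol barrier in electronic energy above the minimum at the reactant end of the path at B3LYP-D3(BJ)/def2-SVP in the gas phase. Beside it stands an 8.3 kcal/mol barrier in electronic energy above the minimum at the reactant end of the path at ωB97M-V/def2-TZVP//B3LYP-D3(BJ)/def2-SVP in the gas phase. How far has the bond change come at the transition state, on a measure other than the place on the path? Judged by how far the bond change has come at the transition state, 31% (under 40% early, over 60% late), the transition state is early; the per cent of the stretch says where it lies on the way, which is another measure. The path runs in one stage.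

And C5-C1 itself: where on the stretch does its change reach the midpoint? C5-C1 reaches half of its change at 48% of the stretch of the path in which the bonds change. What do C1 and C5 show further on, with the barrier behind them? At 73% of the stretch of the path in which the bonds change the electronic energy at B3LYP-D3(BJ)/def2-SVP in the gas phase is 5.9 kcal/mol below the minimum at the reactant end of the path, with C5-C1 at 2.05 Å (bond order 0.83). The point at 73% of that stretch is not the path's end: its energy stands 35.9 kcal/mol above the minimum at the product end of the path. The step has a reaction energy in electronic energy between the minima at the two ends of the path at B3LYP-D3(BJ)/def2-SVP in the gas phase that comes to -41.8 kcal/mol.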